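`CC(=O)[C:9]1=[CH:4][C@H:6]2[O:2][C:7](=O)[C@:3]1(C(F)(F)F)[CH:10]=[CH:5]2`

A: In the drawn bicycle, C3 carries the trifluoromethyl group and is bonded to C9, which carries the acetyl group. C3 is also bonded to C10 and to C7, the carbonyl carbon of the lactone bridge. At the other bridgehead, C6 holds one hydrogen and O2, the ring oxygen of that lactone, and its carbon neighbours are C4 and C5.

B: Write the step out for me.

A: `CC(=O)[C:9]1=[CH:4][C@H:6]2[O:2][C:7](=O)[C@:3]1(C(F)(F)F)[CH:10]=[CH:5]2>>O=[C:7]=[O:2].CC(=O)[c:9]1[c:3](C(F)(F)F)[cH:10][cH:5][cH:6][cH:4]1`

B: What kind of step is it?

A: The step drawn here, read from left to right, is a retro-Diels-Alder loss of carbon dioxide from the bicyclic adduct of a 2-pyrone and an alkyne.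

B: Which bonds break?

A: As drawn, C3-C7 and C6-O2 break. The six carbons C3, C9, C4, C6, C5 and C10 stay behind as the ring of the product, and O2 and C7 leave in the small molecule.

B: What would one expect from these structures, then?

A: The forecaster reasoned that a bicycle with an ester bridge should give way to a flat ring and a very stable small molecule, so the step should run strongly downhill and the transition state should be early.

B: And the two bonds?

A: The forecaster reasoned that the bond at the quaternary C3 should be the weaker one, so C3-C7 should lengthen first and C6-O2 should follow. The forecaster expected one concerted passage with no hidden intermediate since the second bond should yield right behind the first.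

B: The barrier?

A: The forecaster judged that the acetyl and trifluoromethyl groups would not lower it much.

B: Then walk along the path. Which energy and which bond order do you use?

A: What follows is electronic energy at B3LYP-D3(BJ)/def2-SVP in the gas phase wherever nothing else is named, with each barrier counted from the minimum at the reactant end of the path. By bond order is meant the Wiberg bond order in the IAO basis. On the computed path, look at C3-C7 and C6-O2: 23% into the stretch of the path in which the bonds change, the electronic energy at B3LYP-D3(BJ)/def2-SVP in the gas phase stands at 13.3 kcal/mol above the minimum at the reactant end of the path; C3-C7 is 1.69 Å long (bond order 0.74), C6-O2 is 1.80 Å long (0.61).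

B: Where does the transition state lie?

A: The transition state lies at 35% of the stretch of the path in which the bonds change.

B: How high is the saddle point?

A: The calculation gives a barrier in electronic energy above the minimum at the reactant end of the path at ωB97M-V/def2-TZVP//B3LYP-D3(BJ)/def2-SVP in the gas phase that comes to 19.3 kcal/mol. Beside it stands a barrier in electronic energy above the minimum at the reactant end of the path at B3LYP-D3(BJ)/def2-SVP in the gas phase that comes to 15.3 kcal/mol. The blind forecast of 28.0 kcal/mol for the barrier in electronic energy above the minimum at the reactant end of the path at B3LYP-D3(BJ)/def2-SVP in the gas phase was 12.7 kcal/mol too high.

B: And its position, judged by the bond changes?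

A: The blind forecast that the transition state would be early holds: judged by how far the bond changes have come at the transition state, 39% on average (under 40% early, over 60% late), the transition state is early; the per cent of the stretch says where it lies on the way, which is another measure.

B: Do the two bonds change together or one after the other?

A: At the transition state, C3-C7 is less advanced than C6-O2. C3-C7 reaches half of its change at 50% of the stretch of the path in which the bonds change, and C6-O2 reaches half of its change at 36% of that stretch. The blind forecast that C3-C7 would change before C6-O2 along the path has the numbers leaning against it: they put C6-O2 ahead, though not by enough on every measure for a firm call.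

B: How many stages does the path have?

A: The forecast that the path would run in one stage holds: the path has a single stage.

B: What do C3-C7 and C6-O2 look like past the transition state?

A: Back at C3-C7 and C6-O2, 52% into the stretch of the path in which the bonds change, the electronic energy at B3LYP-D3(BJ)/def2-SVP in the gas phase stands at 10.6 kcal/mol above the minimum at the reactant end of the path; C3-C7 is 1.93 Å long (bond order 0.41), C6-O2 is 2.05 Å long (0.23). The point at 52% of that stretch is not the path's end: its energy stands 65.7 kcal/mol above the minimum at the product end of the path. The step has a reaction energy of -55.1 kcal/mol in electronic energy between the minima at the two ends of the path at B3LYP-D3(BJ)/def2-SVP in the gas phase.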